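Two new bonds have to be made in `O=[C:2]=[CH:6]Cl.C1CC([CH:3]=[O:4])C1>>O=[C:2]1[C@H:6](Cl)[C@@H:3](C2CCC2)[O:4]1`: C6-C3 forms and C2-O4 forms. Two further bonds change in the same step, and neither is severed: C6-C2 drops to a single bond, and C3-O4 drops to a single bond. The partners are the ketene `O=[C:2]=[CH:6]Cl`, whose two carbons are C2 and C6, and the aldehyde `[O:4]=[CH:3]C1CCC1`, whose carbonyl group consists of C3 and O4. C2 is the ketene carbon that bears the oxygen, and that carbon-oxygen double bond stands as drawn on both sides of the arrow. C6 carries the chlorine and one hydrogen, and both remain on it. C3 carries the aldehyde hydrogen and the cyclobutyl group, and both remain on it as well. The cyclobutane ring itself is the same on both sides.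

Each partner therefore brings two adjacent atoms, and the pairing is fixed by the drawing: C6 becomes bonded to C3, and C2 becomes bonded to O4. The product `O=[C:2]1[O:4][C@H:3](C2CCC2)[C@H:6]1Cl` as drawn holds a four-membered lactone ring, running from C2 through C6, C3 and O4 and back to C2. The cyclobutane is attached to that ring at C3 as a second four-membered ring. All four bonds inside the lactone ring are drawn single. C6 and C3 each bear four different groups in the product, and the drawing gives both a defined configuration. The product holds every atom of both partners, with nothing split off, and no structure on either side carries a formal charge.

How high is the saddle point between the two partners and the lactone?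

Each number in a solvent rests on single points at the gas-phase geometries, in electronic energy at B3LYP-D3(BJ)/def2-SVP, and is set against the gas phase; the barrier is counted from the complex of the two partners; up to 0.5 kcal/mol counts as about the same. For this saddle point the calculation finds a barrier of 18.7 kcal/mol in the gas phase. In the conductor-like model acetonitrile lowers the barrier by 3.4 kcal/mol and toluene lowers it by 1.7 kcal/mol. In SMD acetonitrile lowers the barrier by 4.1 kcal/mol and toluene lowers it by 2.1 kcal/mol. Between the conductor-like model and SMD the barrier differs most for acetonitrile: by 0.7 kcal/mol, SMD's being the lower. Charges are IAO charges. The labelled atoms, as drawn, are C2 and C6 of the ketene and C3 and O4 of the aldehyde: C6-C3 forms, C2-O4 forms, C6-C2 drops to a single bond, and C3-O4 drops to a single bond. The labelled atoms bear about as much charge, whatever its sign, at the transition state as at the reactant end of the path. Of every 100 steps computed alike whose labelled atoms bear about as much charge, signs aside, at the transition state, acetonitrile in the conductor-like model lowers the barrier in 48, leaves it about the same in 35 and raises it in 17: this step is one of the 48 with the lower barrier; in SMD acetonitrile lowers this step's barrier.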